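How high is the barrier to the one new bond in this step?

Here is the step, with labels on the reacting atoms: `c1(c(c(c(cc1)F)NC(=O)N(C[CH:8]=[CH2:3])c1[c:4]c(ncn1)NC)F)NS(=O)(=O)CCC>>O=S(=O)(CCC)Nc1c(F)c(c(F)cc1)NC(N1C[C@@H:8]([c:4]2c1ncnc2NC)[CH2:3])=O`

The step is an attack of an aryl radical on an allyl group that closes a five-membered ring.

Which bonds have to change? C8-C4 forms. No bond breaks as drawn. C3-C8 falls to a single bond. On the left the unpaired electron stands on C4, a ring carbon; on the right it stands on C3, a methylene end.

What sits around the reacting atoms? C4 lies in a six-membered ring with two nitrogens, between the carbon that bears the methylamino group and the carbon that bears a urea nitrogen. That same nitrogen carries the allyl group, whose methylene links it to C8. The new ring therefore holds five atoms: C4, C8, the methylene, the urea nitrogen and the ring carbon that bears it. The other urea nitrogen bears a difluorinated benzene ring with a sulfonamide group.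

How close do C8 and C4 come at the saddle point, and what does the double bond look like there? The computed structure has C8-C4 measuring 2.32 Å at the saddle, beside C8-C4 of length 1.51 Å at the path's product end. The allyl double bond comes with a C3-C8 separation of 1.32 Å at the path's start and C3-C8 measuring 1.34 Å in the transition structure. As a single bond it has C3-C8 of length 1.49 Å at the path's end.

What remains is the height of the barrier and the place where the step finishes. Now the energies: barriers start from the minimum on the reactant side, in gas-phase free energy (low modes treated after Grimme, at 298 K and 1 atm). OrbMol v2 (a neural network potential) gave both energies and geometries. The closure comes with a barrier of 4.1 kcal/mol. The path was followed from a single starting conformer.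

Where does the step finish? In the calculation it comes out with a reaction energy of -35.3 kcal/mol, from one end of the path to the other. The potential was built to copy ωB97M-V with def2-TZVPD.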